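Look at what is drawn, class. The hydrogen member is `C[N+:3](=[CH2:5])[CH2-:7].COC[CH:2]=[CH2:8]>>COC[C@H:2]1[CH2:7][N:3](C)[CH2:5][CH2:8]1`, and the acetyl member replaces its dipole with `[CH2-:7]/[N+:3](C)=[CH:5]/C(C)=O`. N3 stands in the middle of each dipole and carries a methyl group, while C5 and C7 are its two ends. C7 is a bare methylene end in both members. On the alkene, C2 carries the methoxymethyl group and C8 is a bare methylene end. Two bonds form, C5-C8 and C7-C2. The product `COC[C@@H]1CCN(C)C1` holds a ring of five atoms.

What has changed? One group, on C5: a hydrogen in one member, an acetyl group in the other. You can see that it sits directly on an atom that takes a new bond.

What would you forecast from the drawing alone? The forecaster reasoned that the dipole of the hydrogen member would bind the alkene through a strong orbital interaction. The forecaster argued that the acetyl group would draw negative charge onto its oxygen. That should lower the filled orbital of the dipole and worsen its match with a plain alkene. Bending C5 out of conjugation should also cost extra distortion. The forecaster concluded that the hydrogen member would have the lower barrier, and it guessed a definite size for the gap.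

Unless something else is named, barriers are counted from the separated molecules and given in electronic energy, in the gas phase, at ωB97M-V/def2-TZVP//B3LYP-D3(BJ)/def2-SVP. The blind forecast that the hydrogen member would have the lower barrier holds: the barrier in electronic energy above the separated molecules at ωB97M-V/def2-TZVP//B3LYP-D3(BJ)/def2-SVP in the gas phase for the hydrogen member, -1.5 kcal/mol, is lower than that for the acetyl member, 3.3 kcal/mol. On the size of the gap, the blind forecast of 6.0 kcal/mol for the gap by which the hydrogen member would lie below the other, both barriers taken in electronic energy above the separated molecules at ωB97M-V/def2-TZVP//B3LYP-D3(BJ)/def2-SVP in the gas phase, came out 1.2 kcal/mol too large, which counts as a hit. In the calculation, the barrier in electronic energy above the separated molecules at ωB97M-V/def2-TZVP//B3LYP-D3(BJ)/def2-SVP in the gas phase of the acetyl member lies 4.8 kcal/mol above that of the hydrogen member.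

Now look at each transition state. By bond order is meant the Wiberg bond order in the IAO basis, by charge the IAO charge, at B3LYP-D3(BJ)/def2-SVP. The acetyl group stands on C5. Take C5-C8, the new bond at that atom. C5-C8 at the transition state of the acetyl member, 2.45 Å, is shorter than that bond at the transition state of the hydrogen member, 2.49 Å. And at the other end of the dipole? C7-C2 at the transition state of the acetyl member, 2.26 Å, is shorter than that bond at the transition state of the hydrogen member, 2.51 Å.

Compare the two bonds inside each member. C5-C8 at the transition state of the hydrogen member, 2.49 Å, and C7-C2, 2.51 Å, are about the same, and C5-C8 and C7-C2 are about equally far along at the transition state of the hydrogen member. C5-C8 at the transition state of the acetyl member, 2.45 Å, is longer than C7-C2, 2.26 Å.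

Where on the path do these structures stand? The transition state is early in both members.

What charge sits on the ends of the dipole? The charge on C5 at the transition state of the hydrogen member, -0.29 e, is more negative than that at the transition state of the acetyl member, -0.17 e, and the charge on C7 at the transition state of the hydrogen member, -0.31 e, is more negative than that at the transition state of the acetyl member, -0.20 e. On the alkene side, the two members are about the same in the charge on C8 and the charge on C2, all at the transition state.

Where does the step end? The reaction energy in electronic energy between the separate, relaxed molecules of the two sides at ωB97M-V/def2-TZVP//B3LYP-D3(BJ)/def2-SVP in the gas phase for the hydrogen member, -75.9 kcal/mol, is lower than that for the acetyl member, -61.7 kcal/mol.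

Go back to the barriers once more: the barrier in electronic energy above the separated molecules at B3LYP-D3(BJ)/def2-SVP in the gas phase for the hydrogen member, -6.0 kcal/mol, is lower than that for the acetyl member, -0.6 kcal/mol.

Does the barrier go along with the C7-C2 distance at the transition state?

In this pair the lower barrier in electronic energy above the separated molecules at ωB97M-V/def2-TZVP//B3LYP-D3(BJ)/def2-SVP in the gas phase goes with the longer C7-C2 distance at the transition state.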